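`C[BH-:7](C)[N+:5](C(F)(F)F)=[C:3](C)C`

As drawn, boron B7 in `C[BH-:7](C)[N+:5](C(F)(F)F)=[C:3](C)C` carries two methyl groups and the hydrogen H7, and it bears the formal negative charge. Its neighbour, nitrogen N5, carries a trifluoromethyl group and bears the formal positive charge. N5 is joined by a double bond to carbon C3, which carries two methyl groups. The reactant is one neutral molecule, and its reacting heavy atoms form an open chain, B7, N5, C3, with N5 in the middle. H7 is the only hydrogen on B7, and C3 bears no hydrogen. The structures as drawn define connectivity and formal charge, and this account of the case goes no further than those. In the reaction, H7 passes from one end of that chain to the other: the B7-H7 bond breaks, the H7-C3 bond forms, and in the same step C3-N5 drops to a single bond. The product `C[B:7](C)[N:5](C(F)(F)F)[CH:3](C)C` is an isomer of the reactant in which C3 now bears a hydrogen, B7 bears none and has three neighbours, and neither B7 nor N5 has a formal charge.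

We have computed 57 reactions of this reaction's class ourselves and counted them into a card (the numbers of one class's reactions, counted together); as drawn, each of them is a hydride shift from boron to carbon in the Lewis adduct of a borane and an imine; they all start from the adduct of borane, dimethylborane, or another borane with a hydrogen on boron, and the N-methylimine of cyclobutanone, an imine of formaldehyde, an imine of acetone, or an N-methyl ketimine with two identical carbon groups on the imine carbon, and have their barrier counted from that adduct, not from the free reactants. All energies here are electronic, at ωB97M-V/def2-TZVP//B3LYP-D3(BJ)/def2-SVP in the gas phase, and a barrier is measured from the minimum at the reactant end of the path. The card's barriers: median 25.1 kcal/mol; eight in ten from 20.9 kcal/mol to 28.8 kcal/mol. Tried on its own members, each left out in turn, the median of the others misses the calculated barrier by 2.6 kcal/mol on the mean; 49% of these estimates lie within two kcal/mol. Made without this reaction, the estimate is 25.1 kcal/mol. This reaction's calculated barrier is 15.5 kcal/mol. That lies under the lower end of the span of the card's middle eight tenths. At 9.6 kcal/mol too high, the estimate's miss is larger than the card's mean error of 2.6 kcal/mol. At the saddle point, in eight of ten of the card's reactions H7-C3 measures between 1.88 Å and 1.99 Å; the card's estimate is 1.92 Å, the calculated length 2.02 Å; in eight of ten of the card's reactions B7-H7 measures between 1.25 Å and 1.27 Å; the card's estimate is 1.26 Å, the calculated length 1.26 Å.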